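`CC(C)[C@@H:3]([CH2:7][CH:4]=[CH2:2])[CH:1]=[CH2:5]>>CC(C)/[CH:3]=[CH:1]/[CH2:5][CH2:2][CH:4]=[CH2:7]`

`C[Si](C)(C)[C@@H:3]([CH2:7][CH:4]=[CH2:2])[CH:1]=[CH2:5]>>C[Si](C)(C)/[CH:3]=[CH:1]/[CH2:5][CH2:2][CH:4]=[CH2:7]`

One class holds both reactions shown: taken from left to right as drawn, either one is a Cope rearrangement.

The single change between the two structures is the group on C3: an isopropyl group in the isopropyl member, a trimethylsilyl group in the trimethylsilyl member. The left-hand side of each reaction is an open-chain diene in which C3 carries that group, one hydrogen and two arms: a vinyl arm, with C1 bonded to C3 and C5 as its terminal methylene, and an allyl arm, with C7 bonded to C3 and C4 joined to the terminal methylene C2 by a double bond. The right-hand side is again an open-chain diene, and its chain runs C3, C1, C5, C2, C4, C7. For both reactions the right-hand side has a new single bond, C2-C5, and C7-C3 is gone. C3-C1 rises to a double bond, and so does C4-C7. C2-C4 drops to a single bond, and so does C1-C5. On the left-hand side the changed group stands on C3, an atom whose bonds change. On the right-hand side it stands on that same atom, now an end of the double bond to C1.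

One definition serves both members: right-hand side less left-hand side, taken between the reactant and the product, each at its lowest located minimum; neither the kind of energy nor the medium changes: each number is an electronic reaction energy in the gas phase; which member has the lower, that is the more negative, reaction energy is said only for differences above 1.0 kcal/mol; reactants and products keep the structures optimised at B3LYP-D3(BJ)/def2-SVP, at whichever level their energy is computed.

For the reaction energy at B3LYP/def2-SVP the calculation returns -5.6 kcal/mol for the isopropyl member and -4.4 kcal/mol for the trimethylsilyl member; the difference comes to 1.2 kcal/mol, and the lower value belongs to the isopropyl member.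

At B3LYP-D3(BJ)/def2-SVP the isopropyl member shows a reaction energy of -2.6 kcal/mol, the trimethylsilyl member one of -1.7 kcal/mol: too close to call, the difference being 0.9 kcal/mol.

The trimethylsilyl member's reaction energy less the isopropyl member's equals the energy of an exchange on paper, in which the trimethylsilyl member's reaction runs forwards and the isopropyl member's backwards.

The isopropyl member's reaction energy shifts by +3.0 kcal/mol between B3LYP/def2-SVP and B3LYP-D3(BJ)/def2-SVP; the trimethylsilyl member's shifts by +2.7 kcal/mol; the difference between the two changes by 0.3 kcal/mol, from +1.2 kcal/mol to +0.9 kcal/mol.

From 192 reactions of this class 249 pairs were formed and counted: the median sizes are 1.2 kcal/mol for the shift of a reaction energy and 0.9 kcal/mol for the change of a difference; in eight pairs out of ten the change stays at 1.7 kcal/mol or less; of 201 pairs with a lower member at B3LYP/def2-SVP, that member is still the lower at B3LYP-D3(BJ)/def2-SVP in 160, the other one in 2, and the call is too close in 39; that count includes this pair.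

Given a further pair from this class, take the difference as it stands at B3LYP/def2-SVP and use that value at B3LYP-D3(BJ)/def2-SVP: eight pairs out of ten stay within 1.7 kcal/mol; the lower member stays the lower in 160 of 201 pairs that can be ranked; single reaction energies are shifted more, but less than twice as much: 1.2 kcal/mol against 0.9 kcal/mol in the median; the 1.7 kcal/mol reflects how the differences scatter, not how accurate either level is.

For this pair the rule is off by 0.3 kcal/mol, a miss within the 1.7 kcal/mol that covers eight pairs in ten; the isopropyl member lies lower at B3LYP/def2-SVP, while at B3LYP-D3(BJ)/def2-SVP no lower member can be named.

How often such an estimate holds was counted on some computed cases of the class; for further cases it may hold less often.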